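`Fc1ccc([C:3]#[N+:6][O-:2])cc1.C[C:4]#[C:1]C=O`

Before any barrier is quoted, it has to be clear which atoms take part. At the saddle point the reacting atoms C3, N6, O2, C1 and C4 form a ring of five. Three of them come from `Fc1ccc([C:3]#[N+:6][O-:2])cc1`, where C3 carries the fluorophenyl group and is triply bonded to N6, and N6 holds the formal positive charge next to the negative O2. The other two come from `C[C:4]#[C:1]C=O`, where C4 bears the methyl group and C1 the aldehyde group. The whole change is `Fc1ccc([C:3]#[N+:6][O-:2])cc1.C[C:4]#[C:1]C=O>>C[c:4]1[c:3](-c2ccc(F)cc2)[n:6][o:2][c:1]1C=O`.

What has to happen to the bonds? C3-C4 forms and O2-C1 forms, and these two new bonds close the ring of the product `Cc1c(-c2ccc(F)cc2)noc1C=O`. In the drawn product the methyl group stands next to the carbon that carries the aryl group, and the aldehyde group stands next to the ring oxygen.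

How high is the saddle point, and how far does the answer depend on the level chosen? A number means nothing until its terms are fixed. Here barriers are counted from the separated molecules; unless something else is named they are given in electronic energy, in the gas phase, at B3LYP-D3(BJ)/def2-SVP. The saddle point and the minima on both sides were optimised at that level, and every other level named below is a single point on those geometries. At the geometry's own level the result is a 10.8 kcal/mol barrier in electronic energy above the separated molecules at B3LYP-D3(BJ)/def2-SVP in the gas phase. What lies on the far side of the step? The answer is a reaction energy of -80.8 kcal/mol in electronic energy between the separate, relaxed molecules of the two sides at B3LYP-D3(BJ)/def2-SVP in the gas phase.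

What does a second level with the same basis set say? It yields an 11.0 kcal/mol barrier in electronic energy above the separated molecules at PBE0-D3(BJ)/def2-SVP//B3LYP-D3(BJ)/def2-SVP in the gas phase. Set against the starting value, going from B3LYP-D3(BJ)/def2-SVP to PBE0-D3(BJ)/def2-SVP//B3LYP-D3(BJ)/def2-SVP, in electronic energy in the gas phase, moves the barrier, counted from the separated molecules, by 0.2 kcal/mol, which counts as about the same. For the products this level has a reaction energy of -88.2 kcal/mol in electronic energy between the separate, relaxed molecules of the two sides at PBE0-D3(BJ)/def2-SVP//B3LYP-D3(BJ)/def2-SVP in the gas phase.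

Next comes a level with another basis set as well. The single points lead to a 16.0 kcal/mol barrier in electronic energy above the separated molecules at M06-2X/6-311+G(d,p)//B3LYP-D3(BJ)/def2-SVP in the gas phase. As for the difference, going from B3LYP-D3(BJ)/def2-SVP to M06-2X/6-311+G(d,p)//B3LYP-D3(BJ)/def2-SVP, in electronic energy in the gas phase, raises the barrier, counted from the separated molecules, by 5.2 kcal/mol. Across the step it finds a reaction energy of -80.4 kcal/mol in electronic energy between the separate, relaxed molecules of the two sides at M06-2X/6-311+G(d,p)//B3LYP-D3(BJ)/def2-SVP in the gas phase.

One level remains to be asked. Its reading of the step as a whole is a reaction energy of -83.6 kcal/mol in electronic energy between the separate, relaxed molecules of the two sides at ωB97M-V/def2-TZVP//B3LYP-D3(BJ)/def2-SVP in the gas phase. For the saddle point it returns a 14.7 kcal/mol barrier in electronic energy above the separated molecules at ωB97M-V/def2-TZVP//B3LYP-D3(BJ)/def2-SVP in the gas phase. Against the geometry's own level, going from B3LYP-D3(BJ)/def2-SVP to ωB97M-V/def2-TZVP//B3LYP-D3(BJ)/def2-SVP, in electronic energy in the gas phase, raises the barrier, counted from the separated molecules, by 3.9 kcal/mol.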